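Bonds to make, labels as in `Fc1c(F)c(F)c([N:7]=[N+:9]=[N-:1])c(F)c1F.C[C:6]([N+](=O)[O-])=[CH2:5]>>C[C@@:6]1([N+](=O)[O-])[N:7](c2c(F)c(F)c(F)c(F)c2F)[N:9]=[N:1][CH2:5]1`: N7-C6 and N1-C5, two new bonds, and nothing breaks as drawn.

The step drawn here, read from left to right, is a 1,3-dipolar cycloaddition of an azide to an alkene.

On the left, the azide is a chain of three nitrogens running N7, N9, N1. N7 is the end attached to a benzene ring, and the other five ring positions all carry fluorine. As drawn, N9 has the formal plus charge of the chain and N1 its formal minus charge. The other molecule on the left is an alkene whose double bond runs between C5 and C6. C5 is the methylene end, with two hydrogens. C6 is the substituted end: it bears a methyl group and a nitro group, attached through the nitro nitrogen.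

On the right there is one molecule, a five-membered ring of three nitrogens and two carbons, running N7, N9, N1, C5, C6 and closing back to N7. The substituted end of the azide pairs with the substituted end of the alkene, N7 with C6, and the bare end N1 pairs with the methylene end C5. N7-N9 drops to a single bond. C6-C5 drops to a single bond. The formal charges of the azide chain are gone from the product drawing. N7 now has three neighbours: N9, C6 and the fluorinated ring. N1 has two, N9 and C5, and carries no substituent. C6 has four different neighbours: the methyl carbon, the nitro nitrogen, N7 and C5. The product is drawn with one configuration at that centre.

Each reaction energy is taken between the separate, relaxed molecules of the two sides; the comparison is of electronic energies in the gas phase; one set of geometries, optimised at B3LYP-D3(BJ)/def2-SVP, serves both levels. From B3LYP-D3(BJ)/def2-SVP to ωB97M-V/def2-TZVP this step's reaction energy goes from -27.4 kcal/mol to -31.2 kcal/mol; the shift is -3.8 kcal/mol. In this class, with 636 steps counted, shifts run from -3.9 kcal/mol to -1.6 kcal/mol in eight cases of ten, with a median of -2.8 kcal/mol; this step is among those counted and lies inside that span. As to a further step of the class, the estimate of the reaction energy at ωB97M-V/def2-TZVP is the value at B3LYP-D3(BJ)/def2-SVP less 2.8 kcal/mol, give or take 1.2 kcal/mol (how far the span above reaches from its median); such a margin covers the move from one level to the other and says nothing of the error left at the second. This step by the rule: -27.4 kcal/mol less 2.8 kcal/mol comes to -30.2 kcal/mol; the calculation at ωB97M-V/def2-TZVP has -31.2 kcal/mol; the difference, 1.0 kcal/mol, is inside the margin.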